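`c1n[c:1]([c:3]([NH:2][C:4](=[O:7])[c:5]2ccnc(c2)NC(C2CC2)=O)cc1)N`

Two pyridine rings and a cyclopropane ring build this molecule, and you asked how the link between the pyridine rings turns. The first pyridine ring carries an amino group on C1 and, on its neighbour C3, the nitrogen N2. From N2 the chain runs to the carbonyl carbon C4, which joins the second pyridine ring at C5. That second ring also bears another amide nitrogen, and the carbonyl on that nitrogen ends in the cyclopropane ring. Here it is: `c1n[c:1]([c:3]([NH:2][C:4](=[O:7])[c:5]2ccnc(c2)NC(C2CC2)=O)cc1)N`

What happens here is a turn about the bond from carbon to nitrogen of an N-aryl amide. The axis is C4-N2: N2 holds C3 with its ring and H2, while C4 holds O7 and C5 with its ring. Behind coordinates and energies stands a neural network potential, OrbMol v2.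

The drawing leaves four things open. Which group sits on the side of O7 at each end of the turn? Does N2 stay in one plane on the way over? Do the two rings stand still while the amide turns? And what does the crossing cost?

The side of O7 is held by C3 in the first minimum and by H2 in the second minimum. The dihedral angle O7-C4-N2-C3 is about 0° in the first minimum, -60° in the transition state and about -155° in the second minimum. The torsion O7-C4-N2-H2 runs from about 175° in the first minimum to 71° at the transition state and to about 0° in the second minimum. At the saddle point both groups on N2 lean toward O7, one on each face of the carbonyl plane. C4-N2 is 1.36 Å in the first minimum, 1.43 Å at the saddle and 1.37 Å in the second minimum. The sum of the three bond angles at N2 reads about 340° in the transition structure, against 360° in the first minimum and 355° in the second minimum. C4-O7 moves from 1.21 Å in the first minimum to 1.20 Å at the saddle and to 1.21 Å in the second minimum.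

Alongside this, the group joined through C3-N2 turns as well. The departure from flat about C3-N2 runs from about 25° through about 5° in the transition structure to about 60°. Meanwhile, a turn about C4-C5 comes with the motion. C4-C5 moves from 1.51 Å through 1.50 Å at the saddle to 1.50 Å.

That leaves the cost. Counting starts at the starting minimum, with gas-phase electronic energy, except where stated. The crossing takes a climb of 15.5 kcal/mol in electronic energy to the saddle point, together with a free energy barrier of 14.8 kcal/mol at 298 K and one atmosphere (low modes after Grimme). The path started from a single starting conformer. The end minus the start comes to 0.9 kcal/mol in electronic energy, and the two count as level. Only one of the two paths over the top was computed. In free energy at 298 K the end lies at 0.9 kcal/mol against the start. OrbMol v2 mimics ωB97M-V in def2-TZVPD.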